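On seeing `Cn1c[cH:2][n:6]c1` and its product `Cn1c[c-:2][nH:6][cH+]1`, the forecaster thought of an intramolecular shift of one hydrogen between two neighbouring ring atoms. The drawn structures show what has to happen. H2 sits on the ring carbon C2, and C2 is bonded directly to the ring nitrogen N6, which carries no substituent. The bond C2-H2 breaks. The bond N6-H2 forms. The other ring nitrogen bears the methyl group and takes no part in the change. In the product as drawn, C2 carries a formal negative charge, N6 holds the hydrogen, and a formal positive charge stands elsewhere in the ring. The three reacting atoms H2, C2 and N6 make a ring of three atoms at the transition state.

The forecaster reasoned that no outside acid or base would help the hydrogen across. It reasoned that the migrating hydrogen would have to bridge two atoms that are already bonded to each other at a ring distance. The forecaster pictured the hydrogen off the axis of either bond, and it expected poor overlap with both partners at once. The forecaster argued that shifts of this type should be costly when set against the strength of the carbon-hydrogen bond that is given up. On the product, the forecaster thought that a neutral ring would be exchanged for a charge-separated species of carbene type. It reasoned that the carbanionic carbon would find limited stabilisation, since that carbon would lie between a nitrogen and a carbon and not between two nitrogens. The forecaster concluded that an energetically demanding step of this sort should have its transition state on the product side. The breaking bond was therefore expected to be considerably stretched. The forming bond was expected to be close to its final length, though still somewhat elongated. From the cost of the three-centre passage and the cost of the product, the forecaster guessed a barrier.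

The geometry comes before any energy. At the start the calculation gives C2-H2 measuring 1.09 Å at the reactant end of the path. The saddle point then shows N6-H2 at 1.17 Å and C2-H2 at 1.37 Å at the transition state. Once the hydrogen has arrived, the calculation gives N6-H2 measuring 1.01 Å at the product end of the path. According to the calculation, the path has a single stage.

How far has each bond changed at the saddle point? For what comes next, bond orders are Wiberg bond orders in the IAO basis and charges are IAO charges, at B3LYP-D3(BJ)/def2-SVP. The calculation gives an N6-H2 bond order of 0.49 at the transition state and a C2-H2 bond order of 0.38. In terms of progress, N6-H2 stands at 55% of its change in bond order, and C2-H2 stands at 61% of its change in bond order. On average, the two forming and breaking bonds have made 58% of their change in bond order on average, and the calculation gives a synchronicity of 0.95 at the transition state.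

The charges tell how the hydrogen travels. The starting minimum has C2 with a charge of -0.08 e at the reactant end of the path and H2 with a charge of 0.14 e. The saddle point has C2 with a charge of -0.30 e at the transition state and H2 with a charge of 0.31 e. For the accepting nitrogen the calculation gives N6 with a charge of -0.32 e at the reactant end of the path and N6 with a charge of -0.33 e at the transition state.

The question of cost remains. By convention, energies are given in electronic energy at ωB97M-V/def2-TZVP//B3LYP-D3(BJ)/def2-SVP in the gas phase, unless something else is named, and a barrier is counted from the minimum at the reactant end of the path. For the passage over the three-membered arrangement the calculation gives an 86.6 kcal/mol barrier in electronic energy above the minimum at the reactant end of the path at ωB97M-V/def2-TZVP//B3LYP-D3(BJ)/def2-SVP in the gas phase. For the step as a whole it gives a reaction energy of 44.9 kcal/mol in electronic energy between the minima at the two ends of the path at ωB97M-V/def2-TZVP//B3LYP-D3(BJ)/def2-SVP in the gas phase.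

The guesses can now be taken one by one. On the forming bond, the blind forecast of 1.29 Å for N6-H2 at the transition state came out 0.12 Å too long, which counts as a hit. On the breaking bond, the forecast of 1.38 Å for C2-H2 came out 0.01 Å too long, which counts as a hit. On the place of the saddle point along the path, the blind forecast that the transition state would be late does not hold: the saddle point is central. On the height of the climb, the blind forecast of 78.0 kcal/mol for the barrier in electronic energy above the minimum at the reactant end of the path at ωB97M-V/def2-TZVP//B3LYP-D3(BJ)/def2-SVP in the gas phase came out 8.6 kcal/mol too low.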